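`C[N+:5](C)([O-:8])[CH2:3][C:2]#[C:6]c1cccc(F)c1`

Groups at the reacting atoms, as drawn: N5 carries two methyl groups, the oxide oxygen O8 and the methylene carbon C3; C3 is joined to the alkyne carbon C2; the other alkyne carbon, C6, carries a fluorophenyl ring with the fluorine meta to the point of attachment: `C[N+:5](C)([O-:8])[CH2:3][C:2]#[C:6]c1cccc(F)c1>>C[N:5](C)[O:8][C:6](c1cccc(F)c1)=[C:2]=[CH2:3]`.

The step drawn here, read from left to right, is a [2,3] shift of propargylamine N-oxides to O-allenyl hydroxylamines.

The reactant is an amine oxide with a formal plus charge on N5 and a formal minus charge on O8. Read along the chain, the reacting atoms go O8, N5, C3, C2, C6, with the triple bond between C2 and C6. The product is a hydroxylamine whose oxygen is bonded to an allene carbon, and neither N5 nor O8 carries a formal charge there. C6-O8 forms, joining the oxygen to the alkyne carbon that bears the aryl ring. C3-N5 breaks, detaching the methylene carbon from nitrogen. C2-C3 rises to a double bond. C6-C2 drops to a double bond. In the allene, C2 is the middle carbon, C3 is the terminal methylene, and C6 bears O8 and the fluorophenyl ring.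

Each barrier stands above the reactant at its lowest located minimum; every barrier here is an electronic energy at B3LYP-D3(BJ)/def2-SVP; every structure stays as optimised in the gas phase; a solvent model changes the energy alone.

The barrier of this step is 12.3 kcal/mol in the gas phase, 14.8 kcal/mol in a conductor-like polarizable continuum model of toluene, and the shift is +2.5 kcal/mol.

With 36 steps of this class counted, a median shift of +1.6 kcal/mol is found, and a span of +1.1 kcal/mol to +2.5 kcal/mol for eight of ten; this step belongs to those counted and lies at the upper edge of that span.

For a further step that belongs to this class, the barrier in the conductor-like model of toluene is estimated as the one in the gas phase plus 1.6 kcal/mol, the margin being 0.9 kcal/mol (so far does the span reach from its median); the margin is as wide as the shift scatters in the class and says nothing of a model's accuracy; more than half of the median shift is margin here (0.9 kcal/mol of 1.6 kcal/mol): the direction carries to a further step, the size much less so.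

On the present step 12.3 kcal/mol plus 1.6 kcal/mol comes out at 13.9 kcal/mol; the barrier computed in the conductor-like model of toluene is 14.8 kcal/mol, and that leaves 0.9 kcal/mol, inside the margin; had nothing been added, 2.5 kcal/mol would lie between the two. With the geometries unchanged, a better level, ωB97M-V/def2-TZVP, gives this step a gas-phase barrier of 21.8 kcal/mol.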